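`[CH2:3]=[S+:8][O-:4].C/[CH:1]=[CH:7]\c1cccc([N+](=O)[O-])c1`

Notes to self on one swapped group. What stays the same in both reactions: the dipole `[CH2:3]=[S+:8][O-:4]`, with C3 and O4 at its ends and S8 in the middle, and an alkene between C1 and C7 with a methyl group on C1. The dipole adds across that alkene. For the 3-nitrophenyl member the reaction is `[CH2:3]=[S+:8][O-:4].C/[CH:1]=[CH:7]\c1cccc([N+](=O)[O-])c1>>C[C@H:1]1[CH2:3][S:8][O:4][C@H:7]1c1cccc([N+](=O)[O-])c1`, and for the hydroxymethyl member it is `[CH2:3]=[S+:8][O-:4].C/[CH:1]=[CH:7]\CO>>C[C@H:1]1[CH2:3][S:8][O:4][C@H:7]1CO`. Two bonds form in each, C3-C1 and O4-C7, and the atoms C1, C3, S8, O4 and C7 end up in a five-membered ring.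

What differs is the group on C7: a 3-nitrophenyl group in one member, a hydroxymethyl group in the other. C7 gains a bond in the reaction. The varied group stands directly on that reacting atom, and C1, the other alkene carbon, is its neighbour. Open questions for this pair: what does the swap do to the barrier? Does the bond at C7 respond, or does the change reach C3-C1 as well? And where does each reaction end?

For the energies, the level is ωB97M-V/def2-TZVP//B3LYP-D3(BJ)/def2-SVP in the gas phase, the energies are given in electronic energy and a barrier is counted from the separated molecules, unless something else is named. From the hydroxymethyl member to the 3-nitrophenyl member the barrier in electronic energy above the separated molecules at ωB97M-V/def2-TZVP//B3LYP-D3(BJ)/def2-SVP in the gas phase goes up by 6.0 kcal/mol, from 15.2 kcal/mol to 21.2 kcal/mol.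

Now each member's transition state. Each is exo, with the reacting atoms in a ring of five atoms. For what comes next, the charges are IAO charges and the bond orders are of Wiberg's kind, in the IAO basis, at B3LYP-D3(BJ)/def2-SVP. The group sits on C7, and the next bond to ask about is O4-C7. How far has it come against C3-C1? At the transition state of the 3-nitrophenyl member, O4-C7 is less advanced than C3-C1. Side by side, the two members are about the same in the share of its change in bond order that C3-C1 has made, the share of its change in bond order that O4-C7 has made, the charge on C3 and the charge on C1, all at the transition state.

Now the two atoms of the new bond at C7. On the carbon carrying the varied group, the calculation shows C7 with a charge of -0.07 e at the transition state of the hydroxymethyl member and C7 with a charge of -0.09 e at the transition state of the 3-nitrophenyl member. At the other end of that bond, the optimised structures have O4 with a charge of -0.75 e at the transition state of the hydroxymethyl member and O4 with a charge of -0.73 e at the transition state of the 3-nitrophenyl member.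

Where on the path do these saddle points sit? The transition state is early in both members.

And where does the step end? The reaction energy in electronic energy between the separate, relaxed molecules of the two sides at ωB97M-V/def2-TZVP//B3LYP-D3(BJ)/def2-SVP in the gas phase for the hydroxymethyl member, -41.1 kcal/mol, is lower than that for the 3-nitrophenyl member, -36.4 kcal/mol.

Last item, a second pair of barriers to read beside the opening pair: the barrier in electronic energy above the separated molecules at B3LYP-D3(BJ)/def2-SVP in the gas phase for the hydroxymethyl member, 4.0 kcal/mol, is lower than that for the 3-nitrophenyl member, 9.5 kcal/mol.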